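A: Start with the drawn structure, `CN(C)[c:10]1cc[c:3]([O:7][CH2:8][CH:2]=[CH2:5])[cH:4][cH:9]1`. The ether oxygen O7 sits on ring carbon C3 and carries the allyl chain through C8, then C2, then the terminal methylene C5. Next to C3 in the ring is C4, which bears a hydrogen. The dimethylamino group stands on C10, opposite C3 in the six-membered ring.

B: And the product?

A: `CN(C)[C:10]1=[CH:9][C@@H:4]([CH2:5][CH:2]=[CH2:8])[C:3](=[O:7])C=C1`. The bond C4-C5 forms and the bond O7-C8 breaks. C3-O7 rises to a double bond, and C8-C2 rises to a double bond. C2-C5 drops to a single bond. C4 becomes a stereocentre that carries the allyl group.

B: Six of the labelled atoms make the ring at the transition state, in a boat shape, and C9-C10 lies outside that ring. What would one expect from the structures alone?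

A: The forecaster reasoned that the carbon-oxygen bond should loosen more easily than the new carbon-carbon bond can form. It reasoned that the amino-substituted ring would support positive character on the departing carbon (probably a mistake, since C8 is not conjugated with the ring and would draw such support from the allyl double bond), and that bonding at C4 would cost the ring its cyclic conjugation. So it expected O7-C8 to change before C4-C5.

B: An intermediate?

A: The forecaster thought that the loosened allyl fragment and the ring would stay bound throughout, so it expected a single stage. The forecaster argued that the loss of ring conjugation should push the transition state past the midpoint, so it expected a late one. For the height it expected the amino group to pull an ordinary value for this kind of shift down somewhat, and it expected the boat shape to add a penalty.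

B: Then follow the path. Conventions, please.

A: On energies, unless something else is named, an energy here is an electronic energy at B3LYP-D3(BJ)/def2-SVP in the gas phase, and a barrier is counted from the minimum at the reactant end of the path. On bonding, the bond orders are of Wiberg's kind, in the IAO basis.

B: Where do the two termini stand at the start of the stretch?

A: Look at the gap between C4 and C5 and at the ether bond: 2% into the stretch of the path in which the bonds change, the electronic energy at B3LYP-D3(BJ)/def2-SVP in the gas phase stands at 13.9 kcal/mol above the minimum at the reactant end of the path; C4-C5 is 2.75 Å long (bond order 0.02), O7-C8 is 1.52 Å long (0.87).

B: Where does the top lie from there?

A: The transition state lies at 56% of the stretch of the path in which the bonds change. At that place, at the transition state, O7-C8 is further along than C4-C5.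

B: What about its position, judged by the bonds?

A: The blind forecast that the transition state would be late does not hold: judged by how far the bond changes have come, the transition state is central.

B: How high is it?

A: The path tops out with a barrier in electronic energy above the minimum at the reactant end of the path at B3LYP-D3(BJ)/def2-SVP in the gas phase that comes to 35.8 kcal/mol. A single-point energy on the same geometries yields a barrier in electronic energy above the minimum at the reactant end of the path at ωB97M-V/def2-TZVP//B3LYP-D3(BJ)/def2-SVP in the gas phase that comes to 44.0 kcal/mol.

B: And against the estimate?

A: Regarding the height, the blind forecast of 36.0 kcal/mol for the barrier in electronic energy above the minimum at the reactant end of the path at B3LYP-D3(BJ)/def2-SVP in the gas phase lies 0.2 kcal/mol over the calculated value and counts as a hit.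

B: Now past the top. What should I watch?

A: The same two distances, and what remains of the ether bond: 74% into the stretch of the path in which the bonds change, the electronic energy at B3LYP-D3(BJ)/def2-SVP in the gas phase stands at 33.3 kcal/mol above the minimum at the reactant end of the path; C4-C5 is 2.06 Å long (bond order 0.56), O7-C8 is 2.46 Å long (0.09).

B: Can the sequence of the two bonds be pinned down along the path?

A: By their midpoints: O7-C8 reaches half of its change at 33% of the stretch of the path in which the bonds change, and C4-C5 reaches half of its change at 68% of that stretch. Turning to the sequence: the blind forecast that O7-C8 would change before C4-C5 along the path holds: along the path O7-C8 changes before C4-C5.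

B: Does any resting place appear between the two ends?

A: As for the shape of the path, the forecast that the path would run in one stage holds: the path runs in one stage.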